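Take the bonds that have to be made and broken in `C[C:1]1(C)[CH:9]=[CH:3][C:8](c2ccccc2)=[CH:2][S:4]1>>C[C:1](C)=[CH:9]/[CH:3]=[C:8](/c1ccccc1)[CH:2]=[S:4]`, and call each one by its labels as you go. As drawn, from left to right, this step is a six-electron ring opening of a 2H-thiopyran, in which the bond from sulfur to the saturated ring carbon breaks, to an open-chain thiocarbonyl compound with a cis middle double bond. What is the molecule on the left? It is a six-membered ring of one sulfur atom and five carbon atoms, with two carbon-carbon double bonds. Where do those double bonds lie? They are C9-C3 and C8-C2, linked by the single bond C3-C8, and S4 joins C2 to C1. What sits on these atoms? C1 carries two methyl groups, C8 carries a phenyl group, and C2, C3 and C9 have one hydrogen each. Now open the ring: S4-C1 breaks. What do you draw in its place? S4-C2 rises to a double bond, and this is the thiocarbonyl group. C1-C9 rises to a double bond, and C3-C8 rises to a double bond as well. C9-C3 drops to a single bond, and C8-C2 drops to a single bond. What stands on the right, then? An open chain, with S4 at one end, bonded to C2 alone, and C1 at the other, bonded to C9 and its two methyl groups. All energies are electronic energies in the gas phase; a reaction energy is the difference between the reactant and the product, each at its lowest located minimum; only the level of the energy changes: the geometries are those of B3LYP-D3(BJ)/def2-SVP. For this step the calculation gives a reaction energy of 10.0 kcal/mol at B3LYP/def2-SVP and of 13.4 kcal/mol at B3LYP-D3(BJ)/def2-SVP, a shift of +3.4 kcal/mol. Within the class, over 290 counted steps, the median shift is +2.7 kcal/mol, with eight of ten between +1.4 kcal/mol and +4.0 kcal/mol; this step, one of those counted, lies inside that span. With a further step of this class in hand, add 2.7 kcal/mol to the value at B3LYP/def2-SVP, and the result estimates its reaction energy at B3LYP-D3(BJ)/def2-SVP; the margin is 1.3 kcal/mol (how far the span above reaches from its median); the margin is on the shift between the two levels alone, not on how accurate either level is. Worked on this step, 10.0 kcal/mol plus 2.7 kcal/mol makes 12.7 kcal/mol; at B3LYP-D3(BJ)/def2-SVP the calculation gives 13.4 kcal/mol; 0.7 kcal/mol apart, inside the margin.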